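`N#CC1=CC(=O)[CH:9]=[CH:10]C1=O.FC(F)(F)[C:3](=[O:5])[O:4][OH:8]>>N#CC1=CC(=O)[C@H:9]2[C@@H:10](C1=O)[O:8]2.FC(F)(F)[C:3]([OH:5])=[O:4]`

`N#CC1=CC(=O)[CH:9]=[CH:10]C1=O.C[C:3](=[O:5])[O:4][OH:8]>>N#CC1=CC(=O)[C@H:9]2[C@@H:10](C1=O)[O:8]2.C[C:3]([OH:5])=[O:4]`

The pair shown is made of two reactions of a single class: from left to right as drawn, an epoxidation of an alkene by a peracid (the Prilezhaev reaction) each time.

The single change between the two structures is the group on C3: the trifluoromethyl member carries a trifluoromethyl group there, the methyl member a methyl group. Two molecules stand on the left-hand side of each reaction. Both members share the first, a six-membered ring with two ketone groups, a cyano group and a double bond between C9 and C10. The second is the peracid, in which C3 has a double bond to O5 and a single bond to O4, O4 is bonded to O8, and O8 is bonded to H8. The right-hand side holds an epoxide and a carboxylic acid. In the epoxide, which both members share, O8 bridges C9 and C10 in a three-membered ring. In the carboxylic acid, the former H8 is bonded to O5. In both members, three bonds are new on the right-hand side: C9-O8, C10-O8 and H8-O5. Two are gone: O8-O4 and O8-H8. C9-C10 drops to a single bond, O4-C3 rises to a double bond, and C3-O5 drops to a single bond. The changed group is bonded to C3 on both sides, and C3 is an atom whose bonds change. On the left-hand side, C3 and O4 separate the group from O8, and the group belongs to a molecule apart from the one holding C9 and C10. On the right-hand side, it belongs to the carboxylic acid, a molecule apart from the epoxide holding O8, C9 and C10.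

Reactants and products keep their gas-phase structures, and the solvent model is applied to these in a single-point calculation; neither the kind of energy nor the level changes: each number is an electronic reaction energy at B3LYP-D3(BJ)/def2-SVP; reaction energies are ranked with their signs, the more negative being the lower, and not ranked at 1.0 kcal/mol or less apart; one definition serves both members: right-hand side less left-hand side, taken between the separate, relaxed molecules of the two sides.

For the reaction energy in the gas phase the calculation returns -43.4 kcal/mol for the trifluoromethyl member and -39.9 kcal/mol for the methyl member; the two differ by 3.5 kcal/mol, with the trifluoromethyl member the lower.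

In a conductor-like polarizable continuum model of toluene the trifluoromethyl member shows a reaction energy of -44.9 kcal/mol, the methyl member one of -40.7 kcal/mol; the difference comes to 4.2 kcal/mol, and the lower value belongs to the trifluoromethyl member.

On paper, the methyl member's reaction forwards and the trifluoromethyl member's backwards add up to an exchange, whose energy is the methyl member's reaction energy less the trifluoromethyl member's.

The trifluoromethyl member's reaction energy shifts by -1.5 kcal/mol between the gas phase and the conductor-like model of toluene; the methyl member's shifts by -0.8 kcal/mol; with its sign, the difference is +3.5 kcal/mol before and +4.2 kcal/mol after the change, 0.7 kcal/mol apart.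

For this class the count runs over 570 pairs, which draw on 412 reactions: a reaction energy shifts by 1.5 kcal/mol in the median, a difference by 0.2 kcal/mol (sizes only); eight in ten differences change by 0.5 kcal/mol at most; 314 pairs can be ranked in the gas phase, and in the conductor-like model of toluene the ranking is unchanged in 302, reversed in none and lost, as too close, in 12; this pair was itself counted.

If a further pair from the class is to be judged, the difference in the conductor-like model of toluene can be put equal to the one in the gas phase, a rule that is off by 0.5 kcal/mol or less eight times out of ten; the lower member stays the lower in 302 of 314 pairs that can be ranked; the 0.2 kcal/mol of a difference compares with 1.5 kcal/mol for a reaction energy on its own: at least double; whether the continuum model is right in itself, these counts do not say.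

The rule, applied to this pair, misses by 0.7 kcal/mol, outside the 0.5 kcal/mol allowed; the trifluoromethyl member stays the lower member, in the gas phase and in the conductor-like model of toluene.

How often such an estimate holds was counted on some computed cases of the class; for further cases it may hold less often.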